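Look at `C1C[N+:9]([O-:3])=[CH:8]C1.C/[CH:6]=[N:4]/C>>C[C@@H:6]1[C@@H:8]2CCC[N:9]2[O:3][N:4]1C`: which bonds have to be made and broken? C8-C6 and O3-N4 have to be made, and as drawn none has to be broken. The step drawn here, read from left to right, is a 1,3-dipolar cycloaddition of a nitrone to an imine. This way round is one of two ways in which these two partners could add; calculation alone does not settle which way such partners take in an experiment. What are you starting from? The nitrone is a five-membered ring of N9, C8 and three methylene carbons, with O3 on N9. N9 carries the positive formal charge and O3 the negative one, while C8 is double-bonded to N9 and bears one hydrogen. The imine has a methyl group and one hydrogen on C6 and a methyl group on N4, and as drawn its two methyl groups stand trans across the double bond. What becomes of the two double bonds? C8-N9 drops to a single bond, and C6-N4 drops to a single bond. In the product, O3 stands between N9 and N4. C8 and C6 are stereocentres, each with one hydrogen, and neither N9 nor O3 carries a formal charge. The level is B3LYP-D3(BJ)/def2-SVP throughout, and the kind of energy is electronic; each barrier stands above the separated molecules; every structure stays as optimised in the gas phase; a solvent model changes the energy alone. From the gas phase to a conductor-like polarizable continuum model of toluene this step's barrier goes from 19.8 kcal/mol to 21.1 kcal/mol; the shift with the change of medium is +1.3 kcal/mol. Across the 63 steps counted in this class, the shifts centre on a median of +1.9 kcal/mol, with eight of ten inside +1.2 kcal/mol to +2.5 kcal/mol; this step does not belong to those counted and lies within that span; most steps with a note of their own were left out of such counts, and so was this one. Should a further step of the class come up, to get the barrier in the conductor-like model of toluene, add 1.9 kcal/mol to the one in the gas phase; the margin that goes with the estimate is 0.7 kcal/mol, the farthest that the span runs from its median; the margin tells how well the one medium's barrier can stand in for the other's, nothing on the continuum model's accuracy. On the present step 19.8 kcal/mol plus 1.9 kcal/mol comes out at 21.7 kcal/mol, and the calculation in the conductor-like model of toluene has 21.1 kcal/mol, a distance of 0.6 kcal/mol, inside the margin; without the 1.9 kcal/mol of the rule the gap is 1.3 kcal/mol.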